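`c1coc(C[C:4](Cc2ccco2)=[O+:3][O-:7])c1.[OH2:9]`

The forecaster thought of C4 straight away on seeing `c1coc(C[C:4](Cc2ccco2)=[O+:3][O-:7])c1.[OH2:9]>>c1coc(C[C:4](Cc2ccco2)([O:3][OH:7])[OH:9])c1`. Two alkyl-type groups on that carbon should push electron density into it. That should make it a weaker electrophile. The same two groups should also shield it from an incoming oxygen.

I stop there and read the drawing before going on.

The step drawn here, read from left to right, is a gas-phase addition of the O-H bond of a single water or alcohol molecule across a carbonyl oxide.

Partner A is `[O-:7][O+:3]=[C:4](Cc1ccco1)Cc1ccco1`, which bears O3, C4 and O7, and partner B is `[OH2:9]`, which bears H9 and O9.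

O3 stands between C4 and O7. O3 carries the formal positive charge and O7 the formal negative one. Each group on C4 is a methylene carbon bearing a furan ring. Each furan ring has five ring atoms, one of them oxygen. Now the changes as drawn. C4-O9 forms. O7-H9 forms. O9-H9 breaks. C4-O3 drops to a single bond. In the product, C4 carries O9 and O3, and the former H9 sits on O7. That settles what moves where.

Back to the forecaster. The forecaster reasoned that the furan rings would stand too remote to conjugate with the carbonyl oxide. They would act mainly as moderately sized groups. Both effects at C4 should raise the barrier. A lone water with no second water to relay the proton should face a hefty climb as well.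

Then the lengths. At the saddle point C4-O9 should still be long, since the carbon would be shielded and the attack would lag. O9-H9 should be stretched only moderately. The forecaster reasoned that the proton transfer to the strongly basic O7 would be easy. It expected that transfer to finish after the heavy atoms had closed in. The forecaster concluded that the transition state would be central, midway between reactant and product.

I have that in front of me. Now the calculation.

The level is M06-2X/def2-TZVP//B3LYP-D3(BJ)/def2-SVP in the gas phase and the energies are given in electronic energy with zero-point energy, unless something else is named; a barrier is counted from the complex of the two partners. How high is the climb? With the saddle point and the minima on both sides kept as optimised at B3LYP-D3(BJ)/def2-SVP, the barrier in electronic energy with zero-point energy above the complex of the two partners in the gas phase comes to 9.5 kcal/mol at B3LYP-D3(BJ)/def2-SVP, 12.5 kcal/mol at M06-2X/6-311+G(d,p), 9.0 kcal/mol at M06-2X/6-31G(d), 9.0 kcal/mol at PBE0-D3(BJ)/def2-SVP and 12.0 kcal/mol at M06-2X/def2-TZVP. The blind forecast of 19.0 kcal/mol for the barrier in electronic energy with zero-point energy above the complex of the two partners at M06-2X/def2-TZVP//B3LYP-D3(BJ)/def2-SVP in the gas phase came out 7.0 kcal/mol too high.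

I note the whole step next. It comes with a reaction energy of -30.1 kcal/mol in electronic energy with zero-point energy between the minima at the two ends of the path at M06-2X/def2-TZVP//B3LYP-D3(BJ)/def2-SVP in the gas phase. The path has a single stage.

Which orbital pairing lies closer? The gap from the HOMO of partner A to the LUMO of partner B at B3LYP-D3(BJ)/def2-SVP, 7.3 eV, is larger than the gap from the HOMO of partner B to the LUMO of partner A at B3LYP-D3(BJ)/def2-SVP, 6.2 eV.

I turn to the geometry, starting with the bond to the carbon. The optimised structure has C4-O9 at 2.02 Å at the transition state. The forecast of 1.95 Å for C4-O9 came out 0.07 Å too short, which counts as a hit. The path ends with C4-O9 at 1.41 Å at the product end of the path.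

Next comes the bond that breaks. It starts from O9-H9 at 0.99 Å at the reactant end of the path and reaches O9-H9 at 1.10 Å at the transition state. The forecast of 1.15 Å for O9-H9 came out 0.05 Å too long, which counts as a hit.

The receiving oxygen is my next stop. The saddle point has O7-H9 at 1.42 Å, and the product end has O7-H9 at 0.97 Å at the product end of the path. O9-H9 at the transition state, 1.10 Å, is shorter than O7-H9, 1.42 Å. Along the path O7-H9 and O9-H9 change together.

Bond orders are the last thing I need. By bond order is meant the Wiberg bond order in the IAO basis, by charge the IAO charge, at B3LYP-D3(BJ)/def2-SVP. The saddle point carries a bond order of 0.33 for C4-O9 at the transition state, a bond order of 0.31 for O7-H9 and a bond order of 0.58 for O9-H9. The drawn double bond shows a bond order of 1.35 for C4-O3.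

I count the progress bond by bond. C4-O9 has made 34% of its change in bond order. O7-H9 has made 27% of its change in bond order. O9-H9 has made 25% of its change in bond order. The three forming and breaking bonds have made 28% of their change in bond order on average, with a synchronicity of 0.91 at the transition state.

That leaves the place of the saddle point on the path. The blind forecast that the transition state would be central does not hold: the saddle point is early.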